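`CO[C:1]1=[CH:7][C:8](=O)[C@H:4]1Cl>>CO/[C:1]([CH:7]=[C:8]=O)=[CH:4]\Cl`

`CO[C:1]1=[CH:7][C:8](=O)[C@H:4]1CC#N>>CO/[C:1]([CH:7]=[C:8]=O)=[CH:4]\CC#N`

One class holds both reactions shown: taken from left to right as drawn, either one is an electrocyclic ring opening of a cyclobutenone to a vinylketene.

One change between the two structures: the chloro member has a chlorine atom on C4 where the cyanomethyl member has a cyanomethyl group. Left-hand side, in each member: a four-membered ring of C1, C7, C8 and C4, with a carbonyl group on C8 and the varied group on C4. Right-hand side: an open chain of the same four carbons, running from C8 through C7 and C1 to C4, with the carbonyl oxygen still on C8. The bond changes are the same for both members. C8-C4 breaks, and the ring is gone with it. C8-C7 rises to a double bond. C1-C4 rises to a double bond. C7-C1 drops to a single bond. No pair of atoms becomes newly bonded. The varied group sits on C4 on both sides, so it stands directly on an atom whose bonds change: C4 is one end of the broken bond on the left and one end of a double bond on the right. In the chloro member the chlorine atom itself is bonded to C4. In the cyanomethyl member a methylene carbon is bonded to C4, and the cyano group stands one atom off, on that methylene.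

The four numbers rest on the structures optimised at B3LYP-D3(BJ)/def2-SVP, on which the harmonic frequencies are computed at the same level; right-hand side less left-hand side, taken between the reactant and the product, each at its lowest located minimum: that is either member's reaction energy; the four reaction energies are computed at B3LYP-D3(BJ)/def2-SVP for the gas phase; lower means more negative or less positive, and a lower member is named only where the two differ by more than 1.0 kcal/mol; zero-point correction means adding, for each molecule, the energy that its harmonic vibrations keep at absolute zero.

The reaction energies in electronic energy are 6.4 kcal/mol (the chloro member) and 4.7 kcal/mol (the cyanomethyl member): the cyanomethyl member is lower in reaction energy by 1.7 kcal/mol.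

In the zero-point-corrected energy the chloro member shows a reaction energy of 4.9 kcal/mol, the cyanomethyl member one of 3.2 kcal/mol; the two differ by 1.7 kcal/mol, with the cyanomethyl member the lower.

The difference, the cyanomethyl member's reaction energy less the chloro member's, is itself a reaction energy: that of a formal exchange, the cyanomethyl member's reaction run forwards and the chloro member's run backwards.

From electronic energy to the zero-point-corrected energy, -1.5 kcal/mol is the shift of the chloro member's reaction energy and -1.5 kcal/mol that of the cyanomethyl member's: the difference stays at -1.7 kcal/mol, the same to the tenth.

Within the class (275 counted pairs from 256 reactions), the median sizes are 1.1 kcal/mol for the shift of a reaction energy and 0.2 kcal/mol for the change of a difference; in eight pairs out of ten the change stays at 0.4 kcal/mol or less; for the 198 pairs that can be ranked in electronic energy, the ranking in the zero-point-corrected energy is the same in 193, reversed in none and too close to call in 5; this pair is part of that count.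

On a further pair from this class, estimate the difference in the zero-point-corrected energy by the one in electronic energy; eight times out of ten the two lie within 0.4 kcal/mol; the ranking is kept in 193 of 198 ranked pairs; the 0.2 kcal/mol of a difference compares with 1.1 kcal/mol for a reaction energy on its own: at least double; the accuracy of the harmonic treatment is not what these counts test.

The rule holds exactly here: the difference is the same to the tenth at both settings; and the cyanomethyl member keeps the lower reaction energy from electronic energy to the zero-point-corrected energy.

How often such an estimate holds was counted on some computed cases of the class; for further cases it may hold less often.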